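`[CH:6]#[N+:9][O-:8].O=C1C=CC(=O)N1C[CH:1]=[CH2:2]>>O=C1C=CC(=O)N1C[C@@H:1]1[O:8][N:9]=[CH:6][CH2:2]1`

`C=C[C:6]#[N+:9][O-:8].O=C1C=CC(=O)N1C[CH:1]=[CH2:2]>>C=C[C:6]1=[N:9][O:8][C@@H:1](CN2C(=O)C=CC2=O)[CH2:2]1`

Each of the two reactions drawn here, read from left to right, is a 1,3-dipolar cycloaddition of a nitrile oxide to an alkene.

What stays the same in the hydrogen member and the vinyl member is the alkene partner: a maleimide ring whose nitrogen carries an allyl group. Within that allyl group, C1 is the internal alkene carbon, joined through a methylene link to the ring nitrogen, and C2 is the terminal methylene carbon. The maleimide ring, with its two carbonyl groups and its own carbon-carbon double bond, is drawn unchanged from left to right. The second partner is a nitrile oxide in both members, built on the chain C6, N9, O8: C6 is triple-bonded to a positively charged N9, and N9 carries a negatively charged O8. Two bonds form, C6-C2 and O8-C1. Neither reaction has a bond drawn as breaking outright: C2-C1 drops to a single bond, and C6-N9 is drawn double in the product. The one group that is changed stands on C6. It is a hydrogen atom in the hydrogen member and a vinyl group in the vinyl member, and C6 is an atom that gains a bond. The double bond of the vinyl group lies outside the reacting atoms and is drawn intact in the product. Each product is a five-membered ring of C1, O8, N9, C6 and C2, with the methylene-linked maleimide on C1, a stereocentre, and the changed group still on C6.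

No lower barrier is named where the two lie within 1.0 kcal/mol; the barriers are told in electronic energy, in the gas phase; for either member a barrier is the height above the separated molecules; no structure is optimised anew for either level: the geometries are those of B3LYP-D3(BJ)/def2-SVP. The hydrogen member comes to a barrier of 14.7 kcal/mol at M06-2X/def2-TZVP, the vinyl member to one of 13.3 kcal/mol; between the two lies a gap of 1.4 kcal/mol, the vinyl member being the lower. At ωB97M-V/def2-TZVP the barrier is 12.4 kcal/mol for the hydrogen member and 10.5 kcal/mol for the vinyl member; the gap is 1.9 kcal/mol, and the lower barrier is the vinyl member's. The change from M06-2X/def2-TZVP to ωB97M-V/def2-TZVP moves the hydrogen member's barrier by -2.3 kcal/mol and the vinyl member's by -2.8 kcal/mol; the gap, the vinyl member's barrier less the hydrogen member's, goes from -1.4 kcal/mol to -1.9 kcal/mol: a move of 0.5 kcal/mol. Across 865 counted pairs of 961 reactions in this class, a barrier's move has a median size of 3.1 kcal/mol, a gap's move one of 0.2 kcal/mol, and eight of ten gaps move by no more than 0.6 kcal/mol; among the 479 pairs with a called gap at M06-2X/def2-TZVP the order is the same at ωB97M-V/def2-TZVP for 462, the other way round for none and too close to call for 17; this pair is among those counted. When a further pair of the class is taken up, what the gap is at M06-2X/def2-TZVP serves as the estimate at ωB97M-V/def2-TZVP, and 0.6 kcal/mol is what eight of ten keep within; against a gap's 0.2 kcal/mol, a barrier's own median move is 3.1 kcal/mol: twice as much or more; what is counted is how the change of level carries through a pair, not the error of either level. For this pair the gap's move is 0.5 kcal/mol: within the 0.6 kcal/mol of eight in ten; the order of the two holds, with the vinyl member the lower at M06-2X/def2-TZVP as at ωB97M-V/def2-TZVP.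

How often such an estimate holds was counted on some computed cases of the class; for further cases it may hold less often.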